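`C[N:6]([CH:3]=O)[C:2](O)=[O:5]`

Four atoms make up the ring in which the bonds change at the saddle point: N6, C3, O5 and C2. In the reactant `C[N:6]([CH:3]=O)[C:2](O)=[O:5]` the nitrogen N6 carries a methyl group, the formyl carbon C3 and the carboxyl carbon C2, and C2 is drawn with a double bond to O5 and a single bond to a hydroxyl group. The product `C/[N:6]=[C:2](\O)[O:5][CH:3]=O` has the formyl group on oxygen. Reading the two structures side by side gives the bookkeeping of the step. N6-C3 breaks. C3-O5 forms. N6-C2 rises to a double bond. C2-O5 drops to a single bond. The formyl group thus passes from nitrogen to the neighbouring carbonyl oxygen, and C2 is the atom that holds the two ends of the migration in place. The methyl group, the hydroxyl group and the formyl oxygen keep their bonds as drawn.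

The saddle point and the minima on both sides of it were optimised at B3LYP-D3(BJ)/def2-SVP in the gas phase. How high is the barrier of this migration, what does the product cost against the reactant, and how does each number read when other levels are applied as single points to these structures? A convention comes before any energy: unless something else is named, an energy here is an electronic energy at B3LYP-D3(BJ)/def2-SVP in the gas phase, and a barrier is counted from the minimum at the reactant end of the path. For the formyl shift the optimisation yields a 41.2 kcal/mol barrier in electronic energy above the minimum at the reactant end of the path at B3LYP-D3(BJ)/def2-SVP in the gas phase. The product end of the path is reached with a reaction energy of 21.9 kcal/mol in electronic energy between the minima at the two ends of the path at B3LYP-D3(BJ)/def2-SVP in the gas phase.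

The nearest relative by name leaves out the dispersion term, and here the calculation gives a 40.3 kcal/mol barrier in electronic energy above the minimum at the reactant end of the path at B3LYP/def2-SVP//B3LYP-D3(BJ)/def2-SVP in the gas phase. As for that term itself, at B3LYP-D3(BJ)/def2-SVP, in electronic energy, the D3(BJ) dispersion term moves the barrier, counted from the minimum at the reactant end of the path, by 0.9 kcal/mol, which counts as about the same. The reaction energy is then a reaction energy of 20.9 kcal/mol in electronic energy between the minima at the two ends of the path at B3LYP/def2-SVP//B3LYP-D3(BJ)/def2-SVP in the gas phase.

Next in the series, the migration has a 40.9 kcal/mol barrier in electronic energy above the minimum at the reactant end of the path at M06-2X/def2-TZVP//B3LYP-D3(BJ)/def2-SVP in the gas phase, beside a reaction energy of 18.7 kcal/mol in electronic energy between the minima at the two ends of the path at M06-2X/def2-TZVP//B3LYP-D3(BJ)/def2-SVP in the gas phase. Against the geometry's own level, in electronic energy in the gas phase, the change from B3LYP-D3(BJ)/def2-SVP to M06-2X/def2-TZVP//B3LYP-D3(BJ)/def2-SVP moves the barrier, counted from the minimum at the reactant end of the path, by 0.3 kcal/mol, which counts as about the same.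

The remaining single points assign the step a 39.7 kcal/mol barrier in electronic energy above the minimum at the reactant end of the path at ωB97M-V/def2-TZVP//B3LYP-D3(BJ)/def2-SVP in the gas phase, beside a reaction energy of 19.7 kcal/mol in electronic energy between the minima at the two ends of the path at ωB97M-V/def2-TZVP//B3LYP-D3(BJ)/def2-SVP in the gas phase. Here, in electronic energy in the gas phase, the change from B3LYP-D3(BJ)/def2-SVP to ωB97M-V/def2-TZVP//B3LYP-D3(BJ)/def2-SVP lowers the barrier, counted from the minimum at the reactant end of the path, by 1.5 kcal/mol.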